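A: Bonds come before anything else, and this is the drawing: `[nH:7]1c(c(cc(Cc2c(Cl)cccc2)[c:1]1=[O:5])C#N)C.C[OH:6]>>[n:7]1[c:1]([OH:5])c(Cc2ccccc2Cl)cc(C#N)c1C.C[OH:6]`. O5-H6 and H7-O6 form; N7-H7 and H6-O6 break.

B: Which atoms exchange which hydrogen?

A: H7 goes from N7 to O6 of the methanol, and H6 goes from O6 to O5. On the left of the arrow O6 carries H6, and on the right it carries the former H7.

B: How do you class that?

A: The change drawn is a proton shift from a nitrogen to the oxygen of the carbonyl group beside it, with methanol carrying the proton.

B: What stands around the reacting atoms?

A: The substrate's ring has six atoms. N7 and C1 are neighbours in it, and O5 sits on C1. The other ring neighbour of C1 bears a benzyl group with a chlorine on its phenyl ring. The other ring neighbour of N7 bears a methyl group, and the cyano group stands on the next ring carbon. Between the drawings, C1-O5 becomes single.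

B: Then the open questions are these. Where do H7 and H6 stand at the saddle point? Is each one shared between two heavy atoms? What happens to C1-O5 there? What does the whole exchange cost?

A: Take the hydrogens. The reactants have an N7-H7 separation of 1.02 Å in the path's first minimum and H6-O6 measuring 0.98 Å in the path's first minimum. The saddle point shows 1.25 Å for O5-H6 and 1.21 Å for H7-O6 and 1.29 Å for N7-H7 and 1.18 Å for H6-O6 in the transition state.

B: And on the product side?

A: There the calculation gives O5-H6 at 0.99 Å in the path's last minimum and H7-O6 measuring 0.98 Å at the path's product end.

B: Which of the two new bonds is shorter at the saddle point?

A: H7-O6 in the transition structure, 1.21 Å, is shorter than O5-H6, 1.25 Å.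

B: What about the bonding itself at that geometry?

A: The bond orders are of Wiberg's kind, computed with GFN2-xTB. The new bonds show a bond order of 0.37 for O5-H6 at the transition state and a bond order of 0.45 for H7-O6. The bonds that break show a bond order of 0.42 for N7-H7 and a bond order of 0.46 for H6-O6.

B: And the carbonyl bond, drawn double in the substrate?

A: The saddle point has a bond order of 1.36 for C1-O5.

B: How high does the barrier lie?

A: Values are gas-phase electronic energy, counted from the complex of both partners. The source of the energies and structures is a neural network potential, OrbMol v2. The potential was fitted to ωB97M-V/def2-TZVPD. A small network taught on like steps at the potential's target DFT level adjusted the electronic energies and left the geometries unchanged. The calculation yields a 14.6 kcal/mol barrier. A single arrangement and conformer of the partners was followed, and a lower one is not ruled out.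

B: And the products?

A: For them there is a 1.6 kcal/mol reaction energy, from start to end of the path, with the products still together as one complex. The electronic energies include no zero-point energy, and a hydrogen moves in this step.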